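I look at the groups on the reacting atoms of `Fc1cccc(/[CH:2]=[S+:6]/[O-:9])c1.CS[CH:5]=[CH2:8]>>CS[C@@H:5]1[C@@H:2](c2cccc(F)c2)[S:6][O:9][CH2:8]1`. C2 carries a hydrogen and an aryl ring with a fluorine in the meta position. C2 is double-bonded to S6. S6 carries the formal positive charge and holds O9, which bears the formal negative charge. On the alkene, C5 carries the methylthio group. C8 is a bare methylene end. I pair the ends next. C2-C5 forms. O9-C8 forms. C2-S6 and C5-C8 each drop to a single bond. The product ring has five atoms: C5, C2, S6, O9 and C8. I can name the step now. The step drawn here, read from left to right, is a 1,3-dipolar cycloaddition of a sulfine (a thiocarbonyl oxide) to an alkene.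

I want the forecaster's reasoning on the table before any number. The forecaster reasoned that the aryl group would lose its conjugation as C2 went tetrahedral, and that this would raise the barrier. It reasoned that the methylthio group would lower the barrier by narrowing the frontier gap. The forecaster expected the exchange of two pi bonds for two sigma bonds to be strongly favourable. The forecaster argued that the weak sulfur-oxygen single bond and the lost aryl conjugation would trim that gain.

Now I commit to a convention. Barriers are counted from the separated molecules; unless something else is named they are given in electronic energy, in the gas phase, at ωB97M-V/def2-TZVP//B3LYP-D3(BJ)/def2-SVP. The path computed for this step runs through the exo saddle point. The calculation arrives at a 21.5 kcal/mol barrier in electronic energy above the separated molecules at ωB97M-V/def2-TZVP//B3LYP-D3(BJ)/def2-SVP in the gas phase. The blind forecast of 15.0 kcal/mol for the barrier in electronic energy above the separated molecules at ωB97M-V/def2-TZVP//B3LYP-D3(BJ)/def2-SVP in the gas phase lies 6.5 kcal/mol under the calculated value.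

Next comes the starting point of the count. The partners also sit together in a complex, and I can count from there. That zero brings a 28.3 kcal/mol barrier in electronic energy above the complex of the two partners at ωB97M-V/def2-TZVP//B3LYP-D3(BJ)/def2-SVP in the gas phase. For the distance between the two zeros, counted from the complex of the two partners the barrier in electronic energy at B3LYP-D3(BJ)/def2-SVP in the gas phase is 11.2 kcal/mol higher than counted from the separated molecules. One caution: in a basis of this size each partner borrows the other's basis functions once the two are close, which lowers the complex and the transition state by a few kcal/mol against the separated molecules (basis-set superposition).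

Now I hold the geometries still and change only the method. The barrier in electronic energy above the separated molecules in the gas phase, always with the saddle point and the minima on both sides as optimised at B3LYP-D3(BJ)/def2-SVP, comes to 9.4 kcal/mol at B3LYP-D3(BJ)/def2-SVP, 18.6 kcal/mol at B3LYP-D3(BJ)/def2-TZVP, 12.9 kcal/mol at M06-2X/6-31G(d) and 21.5 kcal/mol at ωB97M-V/def2-TZVP. I take the shifts one at a time. In electronic energy in the gas phase, the change from B3LYP-D3(BJ)/def2-SVP to B3LYP-D3(BJ)/def2-TZVP//B3LYP-D3(BJ)/def2-SVP raises the barrier, counted from the separated molecules, by 9.2 kcal/mol. Likewise, in electronic energy in the gas phase, the change from B3LYP-D3(BJ)/def2-SVP to M06-2X/6-31G(d)//B3LYP-D3(BJ)/def2-SVP raises the barrier, counted from the separated molecules, by 3.5 kcal/mol.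

One question remains: where does the step lead? The calculation lands on a reaction energy of -33.0 kcal/mol in electronic energy between the separate, relaxed molecules of the two sides at ωB97M-V/def2-TZVP//B3LYP-D3(BJ)/def2-SVP in the gas phase. The blind forecast of -27.0 kcal/mol for the reaction energy in electronic energy between the separate, relaxed molecules of the two sides at ωB97M-V/def2-TZVP//B3LYP-D3(BJ)/def2-SVP in the gas phase lies 6.0 kcal/mol over the calculated value. The path spans a reaction energy of -25.6 kcal/mol in electronic energy between the minima at the two ends of the path at ωB97M-V/def2-TZVP//B3LYP-D3(BJ)/def2-SVP in the gas phase. I also note a reaction energy of -27.8 kcal/mol in electronic energy between the minima at the two ends of the path at B3LYP-D3(BJ)/def2-SVP in the gas phase.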